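`CC(C)[C:6]#[CH:1].Cl[B:5](Cl)[Cl:3]`

The bonds to be made are C1-B5 and C6-Cl3, and the bond to be broken is B5-Cl3, in the reaction `CC(C)[C:6]#[CH:1].Cl[B:5](Cl)[Cl:3]>>CC(C)/[C:6](=[CH:1]/[B:5](Cl)Cl)[Cl:3]`. The step drawn here, read from left to right, is a haloboration of an alkyne, boron and the halogen adding to one side over four centres. The alkyne `[CH:1]#[C:6]C(C)C` is terminal: a triple bond links C1 and C6, C1 carries one hydrogen, and C6 carries an isopropyl group, attached through its branching carbon. The partner `Cl[B:5](Cl)[Cl:3]` is boron trichloride, in which B5 carries three chlorine atoms, one of them Cl3. C1-C6 drops from a triple to a double bond. In the product `CC(C)/[C:6]([Cl:3])=[CH:1]/[B:5](Cl)Cl`, C1 bears its hydrogen and B5, which keeps two chlorine atoms, and C6 bears the isopropyl group and Cl3. As drawn, B5 and Cl3 stand cis across the new double bond.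

The two barriers told here count from the separated molecules; in this class two molecules meet at the saddle point; all at B3LYP-D3(BJ)/def2-SVP, geometries and harmonic frequencies too, as ideal gases at 298.15 K and 1 atm each. A Gibbs free energy of activation adds to the electronic barrier the changes in zero-point energy, thermal enthalpy and, times minus the temperature, entropy. For this step the calculation gives 6.9 kcal/mol in electronic energy and 19.1 kcal/mol in free energy: its correction is +12.2 kcal/mol. At the saddle point the two partners travel and tumble as one body; the free motion that is lost shows in the entropy term, +12.0 kcal/mol by itself. 59 steps of the class are counted: their median correction is +12.3 kcal/mol, and four of five run from +10.4 kcal/mol to +13.9 kcal/mol; this step's correction lies inside that range. With 12.3 kcal/mol added, the electronic barrier met the barrier in free energy within 1.9 kcal/mol in at least four of five counted steps; the same serves for a further step of the class. The rule's answer for this step is 19.2 kcal/mol, the calculated barrier 19.1 kcal/mol; they part by 0.1 kcal/mol: inside the margin.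

How often such an estimate holds was counted on some computed cases of the class; for further cases it may hold less often.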